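Question: for the fragmentation `N[O:9]/[C:3](N)=[C:1](/O)[CH3:7]>>N[O:9][CH3:7].N[C:3]#[C:1]O`, what would one forecast from the structures alone for the barrier, for the lengths of C7-O9 and C7-C1 at the transition state and for the position of that transition state, and what does the calculation give?

The forecaster thought at once of a methyl group that would have to swing across a double bond toward an oxygen close by. It pictured a tight ring of four reacting atoms, in which the methyl carbon would be bonded only partially to two centres. The forecaster reasoned that a saturated methyl group should be poor at supporting two partial bonds, so the shift was expected to be costly. The forecaster judged that the amino and hydroxy groups on the alkene would do nothing to ease the shift, and that the oxygen would be a weak leaving group. From this it expected a barrier of the size that unimolecular alkyl shifts across a carbon-carbon double bond demand. The forecaster argued that the alkyne product should be much less stable than the reactant. It reasoned that the transition state should therefore be late. For the geometry the forecaster expected a long breaking carbon-carbon bond, and it expected a shorter forming carbon-oxygen bond that would not be complete.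

The drawn structures give the frame. The reactant is `N[O:9]/[C:3](N)=[C:1](/O)[CH3:7]`. In it C7 is the methyl carbon on C1, C1 is doubly bonded to C3, and C3 carries O9, which bears an amino group. The products are `N[O:9][CH3:7]` and `N[C:3]#[C:1]O`. Between the two sides, C7-O9 forms, C7-C1 breaks and C3-O9 breaks. The atoms C1, C3, O9 and C7 make up a ring of four atoms at the transition state.

The geometry of that ring comes next. The calculation gives 1.99 Å for C7-O9 and 2.10 Å for C7-C1 and 2.12 Å for C3-O9 at the transition state. For what follows on bonding, the bond orders are of Wiberg's kind, in the IAO basis and the charges are IAO charges, at B3LYP-D3(BJ)/def2-SVP on the data set's geometries. The methyl carbon shows a bond order of 0.46 for C7-O9 at the transition state and a bond order of 0.43 for C7-C1. The carbon-oxygen bond at the alkene carbon shows a bond order of 0.27 for C3-O9, and the carbon-carbon bond of the ring shows a bond order of 2.17 for C3-C1. On how far each has come: C7-O9 stands at 47% of its change in bond order, and C7-C1 stands at 58% of its change in bond order. For the third bond, C3-O9 stands at 73% of its change in bond order. On the two bonds to O9: at the transition state, C7-O9 is less advanced than C3-O9. Over the whole set, on average the three forming and breaking bonds stand at 59% of their change in bond order at the transition state. The calculation also gives a synchronicity of 0.89 at the transition state. The charges in the ring come out as -0.29 e on C7 at the transition state and -0.40 e on O9.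

Now the energies, and a word on conventions: the level is B3LYP-D3/TZVP in the gas phase and the energies are given in electronic energy, unless something else is named; a barrier is counted from the reactant as the data set optimised it on its own. The RGD1 data set reports no path followed from this saddle point at a DFT level; it assigned the saddle point to this reaction with a trained classifier; the energies, at B3LYP-D3/TZVP, are the set's own, and the bond orders and charges are ours, at B3LYP-D3(BJ)/def2-SVP on the set's geometries. The calculation gives a 121.2 kcal/mol barrier in electronic energy at B3LYP-D3/TZVP in the gas phase (above the reactant as the data set optimised it on its own). For the two sides it gives a reaction energy of 57.3 kcal/mol in electronic energy at B3LYP-D3/TZVP in the gas phase (between the molecules of the two sides, each as the data set optimised it on its own). The way back shows a 63.9 kcal/mol reverse barrier in electronic energy at B3LYP-D3/TZVP in the gas phase (above the separate products, each as the data set optimised it on its own).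

The verdicts follow item by item. On the forming bond: the blind forecast of 2.00 Å for C7-O9 at the transition state was 0.01 Å too long, which counts as a hit. On the breaking carbon-carbon bond: the forecast of 2.15 Å for C7-C1 was 0.05 Å too long, which counts as a hit. On the position of the saddle point: the blind forecast that the transition state would be late does not hold: the transition state is central. On the barrier: the blind forecast of 68.0 kcal/mol for the barrier in electronic energy at B3LYP-D3/TZVP in the gas phase (above the reactant as the data set optimised it on its own) was 53.2 kcal/mol too low.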